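`C/[CH:2]=[O+:7]/[O-:1].O=[N+]([O-])/[CH:4]=[CH:9]/C(F)(F)F`

All right, let us look at the board. On the carbon end of the carbonyl oxide, C2, we have a methyl group and a hydrogen. C2 is double-bonded to the central oxygen O7, which carries the positive formal charge, and the terminal oxygen O1 carries the negative one. On the alkene, C4 bears the nitro group and a hydrogen, and its neighbour C9 bears the trifluoromethyl group and a hydrogen. We write the whole step out with its labels: `C/[CH:2]=[O+:7]/[O-:1].O=[N+]([O-])/[CH:4]=[CH:9]/C(F)(F)F>>C[C@H:2]1[O:7][O:1][C@H:4]([N+](=O)[O-])[C@H:9]1C(F)(F)F`.

The step drawn here, read from left to right, is a 1,3-dipolar cycloaddition of a carbonyl oxide to an alkene.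

Setting the two sides of the drawing against each other, we see two bonds form, C2-C9 and O1-C4. C2-O7 drops to a single bond, and so does C9-C4. The product is a five-membered ring of C2, O7, O1, C4 and C9, with the methyl group on C2, the nitro group on C4 and the trifluoromethyl group on C9.

The saddle point of this step has the exo shape, with the nitro group as the reference group. We have it, along with the minima on both sides, optimised at B3LYP-D3(BJ)/def2-SVP in gas phase. Three other levels are single points on those geometries: B3LYP/def2-SVP, B3LYP/6-31G(d) and M06-2X/6-31G(d). What happens to the barrier when we leave the geometry's own level? How high does it stand at each of the others? And what becomes of the reaction energy?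

One convention for all that comes: the level is B3LYP-D3(BJ)/def2-SVP in the gas phase and the energies are given in electronic energy, unless something else is named; a barrier is counted from the complex of the two partners.

We begin with the shifts, and we keep the three levels in the order just named. For the first of the three, in electronic energy in the gas phase, the change from B3LYP-D3(BJ)/def2-SVP to B3LYP/def2-SVP//B3LYP-D3(BJ)/def2-SVP raises the barrier, counted from the complex of the two partners, by 1.2 kcal/mol. With the second, in electronic energy in the gas phase, the change from B3LYP-D3(BJ)/def2-SVP to B3LYP/6-31G(d)//B3LYP-D3(BJ)/def2-SVP moves the barrier, counted from the complex of the two partners, by 0.9 kcal/mol, which counts as about the same. And with the third, in electronic energy in the gas phase, the change from B3LYP-D3(BJ)/def2-SVP to M06-2X/6-31G(d)//B3LYP-D3(BJ)/def2-SVP moves the barrier, counted from the complex of the two partners, by 0.6 kcal/mol, which counts as about the same.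

Now the heights themselves, in the same order. The geometry's own level carries a barrier of 1.0 kcal/mol in electronic energy above the complex of the two partners at B3LYP-D3(BJ)/def2-SVP in the gas phase. The first single point has a barrier of 2.2 kcal/mol in electronic energy above the complex of the two partners at B3LYP/def2-SVP//B3LYP-D3(BJ)/def2-SVP in the gas phase. The second comes to a barrier of 1.9 kcal/mol in electronic energy above the complex of the two partners at B3LYP/6-31G(d)//B3LYP-D3(BJ)/def2-SVP in the gas phase. The third stands at a barrier of 1.6 kcal/mol in electronic energy above the complex of the two partners at M06-2X/6-31G(d)//B3LYP-D3(BJ)/def2-SVP in the gas phase.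

That leaves the far end of the path, the closed ring. The geometry's own level assigns the step a -51.9 kcal/mol reaction energy in electronic energy between the minima at the two ends of the path at B3LYP-D3(BJ)/def2-SVP in the gas phase. The first single point has a -51.0 kcal/mol reaction energy in electronic energy between the minima at the two ends of the path at B3LYP/def2-SVP//B3LYP-D3(BJ)/def2-SVP in the gas phase. The second comes to a -51.8 kcal/mol reaction energy in electronic energy between the minima at the two ends of the path at B3LYP/6-31G(d)//B3LYP-D3(BJ)/def2-SVP in the gas phase. The third stands at a -62.7 kcal/mol reaction energy in electronic energy between the minima at the two ends of the path at M06-2X/6-31G(d)//B3LYP-D3(BJ)/def2-SVP in the gas phase. Outside that comparison, ωB97M-V/def2-TZVP, which benchmarks usually find more accurate, gives this step a reaction energy of -57.8 kcal/mol on the same geometries.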